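`O=c1o[cH:1][cH:2][cH:9][cH:5]1.c1ccc([C:7]#[CH:3])nc1>>O=C1O[C@@H:1]2[CH:2]=[CH:9][C@H:5]1[C:7](c1ccccn1)=[CH:3]2`

`O=c1o[cH:1][cH:2][cH:9][cH:5]1.[CH:7]#[CH:3]>>O=C1O[C@H:1]2[CH:2]=[CH:9][C@@H:5]1[CH:7]=[CH:3]2`

Read from left to right, both reactions drawn here are of one class: each is a Diels-Alder reaction of a 2-pyrone with an alkyne.

One group separates the two structures: C7 of the alkyne carries a 2-pyridyl group in the 2-pyridyl member and a hydrogen atom in the hydrogen member. C7 is itself a reacting atom, and it gains a bond to C5; the changed group therefore sits directly on an atom that gains a bond. The 2-pyridyl group is attached through the ring carbon next to the pyridine nitrogen. The partner in both members is the same pyrone, a six-membered ring that holds the ring oxygen, the carbonyl carbon and the four carbons C1, C2, C9 and C5. C1 is bonded to the ring oxygen and C5 to the carbonyl carbon. The alkyne is C7-C3, and C3 bears a hydrogen atom in both members. Two bonds form, C5-C7 and C1-C3, and no bond breaks as drawn. C7-C3, a triple bond in the alkyne, is a double bond in the product. C5-C9 drops to a single bond. C2-C1 drops to a single bond. C9-C2 rises to a double bond. Each product is a bridged bicyclic lactone with C1 and C5 as bridgeheads, linked by three bridges of two atoms each: the ring oxygen with the carbonyl carbon, C2 with C9, and C3 with C7. The product of the 2-pyridyl member carries that group on C7.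

All barriers here are electronic energies in the gas phase; the zero of both barriers is the separated molecules; each structure is the one optimised at B3LYP-D3(BJ)/def2-SVP, whatever the level of its energy; no lower barrier is named where the two lie within 1.0 kcal/mol.

The 2-pyridyl member's barrier stands at 16.5 kcal/mol and the hydrogen member's at 19.6 kcal/mol at B3LYP-D3(BJ)/def2-SVP; the gap is 3.1 kcal/mol, and the lower barrier is the 2-pyridyl member's.

The barriers at B3LYP-D3(BJ)/def2-TZVP are 19.6 kcal/mol for the 2-pyridyl member and 22.3 kcal/mol for the hydrogen member; the 2-pyridyl member's is the lower by 2.7 kcal/mol.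

The 2-pyridyl member's barrier moves by +3.1 kcal/mol from B3LYP-D3(BJ)/def2-SVP to B3LYP-D3(BJ)/def2-TZVP, the hydrogen member's by +2.7 kcal/mol; the hydrogen member's barrier less the 2-pyridyl member's makes a gap of +3.1 kcal/mol before the change and of +2.7 kcal/mol after, a move of 0.4 kcal/mol.

Over 533 counted pairs, made of 315 reactions of this class, a single barrier moves by a median of 3.7 kcal/mol, the gap of a pair by a median of 0.5 kcal/mol, signs left aside; eight of ten gaps stay within 1.0 kcal/mol; where the gap is called at B3LYP-D3(BJ)/def2-SVP, in 344 pairs, the order holds at B3LYP-D3(BJ)/def2-TZVP in 296, turns in none and is too close to call in 48; this pair is among those counted.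

With a further pair of the class in view, the gap at B3LYP-D3(BJ)/def2-TZVP is usually found within 1.0 kcal/mol of the gap at B3LYP-D3(BJ)/def2-SVP; against a gap's 0.5 kcal/mol, a barrier's own median move is 3.7 kcal/mol: twice as much or more; these numbers are on the change of level alone, not on how true either level is.

This pair's gap moves by 0.4 kcal/mol, within the allowance of 1.0 kcal/mol; and the order stands: the lower barrier is the 2-pyridyl member's at B3LYP-D3(BJ)/def2-SVP and at B3LYP-D3(BJ)/def2-TZVP.

How often such an estimate holds was counted on some computed cases of the class; for further cases it may hold less often.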